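`[H]/N=[CH:9]/[O:6]N/[N:3]=[N:8]\C`

Question: how does the migration of C9 from O6 to N3 in `[H]/N=[CH:9]/[O:6]N/[N:3]=[N:8]\C` run along its computed path, and how high is the climb?

Start with the drawn structures. C9 carries one hydrogen, a double bond to an imine nitrogen that bears a hydrogen of its own, and a single bond to O6. O6 is bonded on its other side to an amine nitrogen, and that nitrogen is bonded to N3. N3 is doubly bonded to N8, and N8 carries the methyl group. In the product `[H]/N=[CH:9]/[N+:3](N[O-:6])=[N:8]/C` C9 sits on N3, which now has a formal positive charge, while O6 remains on the amine nitrogen with a formal negative charge. The C9-N3 bond forms and the C9-O6 bond breaks. The reacting atoms C9, O6, the amine nitrogen and N3 make up a ring of four atoms at the transition state, and nothing leaves the molecule.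

From the structures alone, a forecaster reasoned as follows. The forecaster judged the charge-separated product to be costly in the gas phase, so it expected a transition state displaced toward the product side, that is, a late one. The forecaster pictured C9 as a willing acceptor and N3 as a capable nucleophile through its lone pair. It therefore expected C9-N3 to change before C9-O6, with the oxygen swinging away only once the nitrogen had committed. The forecaster concluded that the path through its one saddle would run in two stages, addition and then expulsion. On the height, the forecaster argued that the four-membered ring, the charge separation and the loss of the bond to oxygen should make the climb costly, and that the polar character and the neighbouring lone pairs should ease it.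

Now the path itself, from the reactant end. Two conventions come beforehand: unless something else is named, an energy here is an electronic energy at B3LYP-D3(BJ)/def2-SVP in the gas phase, and a barrier is counted from the minimum at the reactant end of the path. Likewise, the bond orders are of Wiberg's kind, in the IAO basis and the charges are IAO charges.

What to look at near the start of the stretch is the distance between C9 and N3 and the state of the bond from C9 to O6: at 25% of the stretch of the path in which the bonds change the electronic energy at B3LYP-D3(BJ)/def2-SVP in the gas phase is 19.8 kcal/mol above the minimum at the reactant end of the path, with C9-N3 at 2.20 Å (bond order 0.08), C9-O6 at 1.41 Å (0.92).

The next thing to ask is where the top lies. The transition state comes at 64% of the stretch of the path in which the bonds change. On its position, the blind forecast that the transition state would be late does not hold: judged by how far the bond changes have come, the transition state is central.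

How are the two bonds placed relative to one another? C9-N3 reaches half of its change at 62% of the stretch of the path in which the bonds change, and C9-O6 reaches half of its change at 62% of that stretch. As for the sequence, the blind forecast that C9-N3 would change before C9-O6 along the path does not hold: along the path C9-N3 and C9-O6 change together. The forecast that the path would run in two stages does not hold: the path runs in one stage.

How high is the top? The path's own level yields a barrier in electronic energy above the minimum at the reactant end of the path at B3LYP-D3(BJ)/def2-SVP in the gas phase that comes to 48.4 kcal/mol. A single-point energy on the same geometries leads to a barrier in electronic energy above the minimum at the reactant end of the path at ωB97M-V/def2-TZVP//B3LYP-D3(BJ)/def2-SVP in the gas phase that comes to 52.4 kcal/mol. Concerning the height: the blind forecast of 32.0 kcal/mol for the barrier in electronic energy above the minimum at the reactant end of the path at B3LYP-D3(BJ)/def2-SVP in the gas phase lies 16.4 kcal/mol under the calculated value.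

Beyond the saddle, the same two distances and the energy are what remains to be inspected at the product end of the stretch, where C9 has settled on N3 and O6 stands apart: at 99% of the stretch of the path in which the bonds change the electronic energy at B3LYP-D3(BJ)/def2-SVP in the gas phase is 27.3 kcal/mol above the minimum at the reactant end of the path, with C9-N3 at 1.48 Å (bond order 0.88), C9-O6 at 2.39 Å (0.05).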